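Start with the alkene as drawn. In `COC[CH:2]=[C:4](C)C` the double bond joins C2 and C4; C4 carries two methyl groups, and C2 carries one hydrogen and the methoxymethyl group. The other three alkenes are `CCO[CH:2]=[C:4](C)C`, `CC[CH:2]=[C:4](C)C` and `COC(=O)O[CH:2]=[C:4](C)C`. All of them keep the two methyl groups on C4 and change only the group on C2, and that group stands directly on a reacting atom.

The partner is the same each time, `C[N+:9](=[CH2:6])[CH2-:8]`: a positively charged nitrogen, N9, with a double bond to C6, a single bond to the negatively charged C8, and a methyl group of its own. For the first member the whole step is drawn as `C[N+:9](=[CH2:6])[CH2-:8].COC[CH:2]=[C:4](C)C>>COC[C@@H:2]1[CH2:6][N:9](C)[CH2:8][C:4]1(C)C`. Two bonds form in the same step, C6-C2 and C8-C4. C6-N9 drops to a single bond, and C2-C4 drops to a single bond as well. The product, `COC[C@@H:2]1[CH2:6][N:9](C)[CH2:8][C:4]1(C)C`, has a ring of five atoms: N9, C6, C2, C4 and C8.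

The members fall into two pairs by the atom attached to C2. In the ethoxy and methoxycarbonyloxy members that atom is an oxygen. The ethoxy member has an ethyl chain on that oxygen, and the methoxycarbonyloxy member has a carbonyl group on it. In the methoxymethyl and ethyl members the atom attached to C2 is a carbon. The methoxymethyl group has its oxygen one carbon away from C2, and the ethyl group has no oxygen at all.

The forecaster reasoned that the nitrogen partner would pair best with an alkene whose empty orbital lay low. Electron density pushed into the double bond should raise the barrier, and density pulled out of it should lower it. The ethoxy group was thought to be a strong donor through its oxygen lone pair, and that alkene should have the highest barrier. The forecaster argued that the oxygen of the methoxycarbonyloxy group would donate weakly, with its lone pair committed to the carbonyl and a strong inductive pull remaining. The forecaster expected that the carbonyl oxygen near the positive nitrogen would add a small electrostatic gain. The forecaster judged the methoxymethyl group a weak inductive acceptor, which should suit this reaction better than the ethyl group as a mild donor. The barriers were expected to climb from the methoxycarbonyloxy member through the methoxymethyl and ethyl members to the ethoxy member.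

Now for the energies: here the level is ωB97M-V/def2-TZVP//B3LYP-D3(BJ)/def2-SVP in the gas phase, energies are told in electronic energy and a barrier is measured from the separated molecules, save where something else is named. The members are compared by their endo transition states, and the exo ones are left out. On the four barriers, the blind forecast that the barriers would rise in the order the methoxycarbonyloxy member, the methoxymethyl member, the ethyl member and the ethoxy member holds as far as the calculation tells them apart: in rising order of the barrier in electronic energy above the separated molecules at ωB97M-V/def2-TZVP//B3LYP-D3(BJ)/def2-SVP in the gas phase: the methoxycarbonyloxy member, 1.7 kcal/mol, and the methoxymethyl member, 2.0 kcal/mol, about the same; the ethyl member, 3.8 kcal/mol; the ethoxy member, 5.1 kcal/mol. The series spans a range of 3.4 kcal/mol between the lowest and the highest value of the barrier in electronic energy above the separated molecules at ωB97M-V/def2-TZVP//B3LYP-D3(BJ)/def2-SVP in the gas phase in the series.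

Next comes the energy of the whole ring closure. The step comes out with a reaction energy for the methoxymethyl member of -73.1 kcal/mol in electronic energy between the separate, relaxed molecules of the two sides at ωB97M-V/def2-TZVP//B3LYP-D3(BJ)/def2-SVP in the gas phase. The ethoxy member comes in with a reaction energy for the ethoxy member of -71.4 kcal/mol in electronic energy between the separate, relaxed molecules of the two sides at ωB97M-V/def2-TZVP//B3LYP-D3(BJ)/def2-SVP in the gas phase. Closing the ring on the ethyl alkene yields a reaction energy for the ethyl member of -72.1 kcal/mol in electronic energy between the separate, relaxed molecules of the two sides at ωB97M-V/def2-TZVP//B3LYP-D3(BJ)/def2-SVP in the gas phase. The methoxycarbonyloxy alkene ends the list with a reaction energy for the methoxycarbonyloxy member of -74.1 kcal/mol in electronic energy between the separate, relaxed molecules of the two sides at ωB97M-V/def2-TZVP//B3LYP-D3(BJ)/def2-SVP in the gas phase.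

Does the reaction energy go along with the barrier here?

Among the four members, in every pair that differs in both, the lower barrier in electronic energy above the separated molecules at ωB97M-V/def2-TZVP//B3LYP-D3(BJ)/def2-SVP in the gas phase goes with the lower reaction energy between the separate, relaxed molecules of the two sides; in two further pairs the barrier differs though the reaction energy does not.

Now the transition states themselves. For what comes next, by bond order is meant the Wiberg bond order in the IAO basis, by charge the IAO charge, at B3LYP-D3(BJ)/def2-SVP. In the calculation, the transition state is early in all four members. Inside one member the two new bonds can be set side by side. C6-C2 at the transition state of the methoxymethyl member, 2.54 Å, is longer than C8-C4, 2.48 Å. By the calculation's measure, C8-C4 and C6-C2 are about equally far along at the transition state of the methoxymethyl member. Turning to the ethoxy alkene, C6-C2 at the transition state of the ethoxy member, 2.40 Å, is shorter than C8-C4, 2.46 Å.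

The bond that forms on C2 stands next to the varied group, and its length can be followed across all four. In rising order of the length of C6-C2 at the transition state: the ethoxy member, 2.40 Å, and the methoxycarbonyloxy member, 2.41 Å, about the same; the ethyl member, 2.46 Å; the methoxymethyl member, 2.54 Å.

Does this length go along with the barrier?

Among the four members, in three of the four pairs that differ in both, the lower barrier in electronic energy above the separated molecules at ωB97M-V/def2-TZVP//B3LYP-D3(BJ)/def2-SVP in the gas phase goes with the longer C6-C2 distance at the transition state, in the other one with the shorter; in one further pair the barrier differs though that distance does not.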